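Problem. The reaction is `C[NH:4][N:9](C)[CH2:3][CH:2]=O>>C[N:9]=[CH2:3].C[NH:4][CH:2]=O`, in which one molecule gives two. How high is the barrier, and where between the two sides does the transition state stand? On the convention of the answer: the level is B3LYP-D3/TZVP in the gas phase and the energies are given in electronic energy, unless something else is named; a barrier is counted from the reactant as the data set optimised it on its own. Bond orders and charges are ours, at B3LYP-D3(BJ)/def2-SVP on the geometries of the RGD1 data set; the energies are that set's own, at B3LYP-D3/TZVP; the set assigned the saddle point to this reaction with a trained classifier, and it reports no path followed from it at a DFT level.

Solution. What has to be known at the start is which bonds change, and that can be read off the drawn structures. In the reactant `C[NH:4][N:9](C)[CH2:3][CH:2]=O`, N4 is bonded to N9, N9 to the methylene carbon C3, and C3 to the aldehyde carbon C2. In the products, N4 is bonded to C2 in `C[NH:4][CH:2]=O`, while N9 and C3 share a double bond in `C[N:9]=[CH2:3]`. So N4-C2 forms, C3-C2 breaks, N9-N4 breaks, and C3-N9 rises to a double bond. The four reacting atoms N4, N9, C3 and C2 make up a ring of four atoms at the transition state.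

What would one say about the height of the barrier from the structures alone? The forecaster reasoned that the nitrogen-nitrogen single bond is feeble through lone-pair repulsion, and it reasoned that the aldehyde carbon is electrophilic and welcomes the lone pair of N4. It expected stable products, so that the step should release energy. The forecaster argued that a four-membered ring with three partial bonds should give poor orbital overlap at the pivoting N4, and it thought that the carbonyl oxygen and the methyl groups would ease the cost. On the geometry, the forecaster pictured a new bond from N4 to C2 that should be advanced but long. It expected the bond from N9 to N4 to be stretched beyond its resting length.

How high is the climb, then? The calculation gives a barrier in electronic energy at B3LYP-D3/TZVP in the gas phase (above the reactant as the data set optimised it on its own) that comes to 51.8 kcal/mol. On the barrier: the blind forecast of 42.0 kcal/mol for the barrier in electronic energy at B3LYP-D3/TZVP in the gas phase (above the reactant as the data set optimised it on its own) came out 9.8 kcal/mol too low. What of the two sides? For them the calculation gives a -21.7 kcal/mol reaction energy in electronic energy at B3LYP-D3/TZVP in the gas phase (between the molecules of the two sides, each as the data set optimised it on its own). And what of the way back? For it the calculation gives a reverse barrier of 73.5 kcal/mol in electronic energy at B3LYP-D3/TZVP in the gas phase (above the separate products, each as the data set optimised it on its own).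

How do the three edges of the ring look at the saddle point? The calculation gives lengths of 1.56 Å for N4-C2 and 1.79 Å for C3-C2 and 1.97 Å for N9-N4 at the transition state. On the new bond: the forecast of 1.92 Å for N4-C2 came out 0.36 Å too long. On the nitrogen-nitrogen edge: the forecast of 1.85 Å for N9-N4 came out 0.12 Å too short, which counts as a hit.

What measure says how far a bond has changed? On the measure: the charges are IAO charges and the bond orders are of Wiberg's kind, in the IAO basis, at B3LYP-D3(BJ)/def2-SVP on the data set's geometries. On the new bond and the carbon-carbon bond: N4-C2 stands at 65% of its change in bond order at the transition state, and C3-C2 stands at 39% of its change in bond order. On the third: N9-N4 stands at 55% of its change in bond order. The fourth edge of the ring shows a bond order of 1.25 for C3-N9. What remains is the position of the saddle point as a whole. On the average: the three forming and breaking bonds have made 53% of their change in bond order on average, and the transition state is central.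

In short: a barrier of 51.8 kcal/mol in electronic energy at B3LYP-D3/TZVP in the gas phase (above the reactant as the data set optimised it on its own); a central transition state.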